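When `[CH2-]/[N+](C)=C/C(C)=O` meets `C#CCOC`, can the calculation tell me which alkyne carbon goes to which end?

I start from the drawing, as with any new ring closure. `C/[N+:6]([CH2-:9])=[CH:7]\[C:2](C)=O` has a methylene end, C9, bonded to N6. N6 also carries a methyl group and is drawn with a double bond to C7, and C7 carries an acetyl group through C2. The formal plus charge stands on N6 and the formal minus on C9. `COC[C:5]#[CH:4]` is a terminal alkyne: C4 carries a hydrogen and C5 carries a methoxymethyl group. The chain through C9, N6 and C7 has two ends to bond, and the alkyne has two carbons to offer them. That gives two ways to pair them.

One pairing is the path named substituted carbon at unsubstituted carbon: `C/[N+:6]([CH2-:9])=[CH:7]\[C:2](C)=O.COC[C:5]#[CH:4]>>COC[C:5]1=[CH:4][C@@H:7]([C:2](C)=O)[N:6](C)[CH2:9]1`. Here C7-C4 and C9-C5 form, and the ring closes to `COCC1=C[C@@H](C(C)=O)N(C)C1`. The other pairing is the path named substituted carbon at substituted carbon: `C/[N+:6]([CH2-:9])=[CH:7]\[C:2](C)=O.COC[C:5]#[CH:4]>>COC[C:5]1=[CH:4][CH2:9][N:6](C)[C@H:7]1[C:2](C)=O`. Here C7-C5 and C9-C4 form, and the ring closes to `COC[C:5]1=[CH:4][CH2:9][N:6](C)[C@H:7]1[C:2](C)=O`. Each product has a five-membered ring containing N6, with a double bond left between C4 and C5 and the N6-C7 double bond now a single bond. The products differ in the ring neighbour of C7: C4 with its hydrogen in one, C5 with its methoxymethyl group in the other. They are isomers, and anyone who needs one of them has three things to ask. How high is each barrier? How do the two products compare in energy? And what do the two transition states look like?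

Take the barriers. Do the two transition states sit at the same height, or does one pairing stand apart? Unless something else is named, an energy here is an electronic energy at ωB97M-V/def2-TZVP on geometries from B3LYP-D3(BJ)/def2-SVP in the gas phase and a barrier is counted from the separated molecules. Set side by side, the barrier in electronic energy above the separated molecules at ωB97M-V/def2-TZVP//B3LYP-D3(BJ)/def2-SVP in the gas phase on the substituted carbon at substituted carbon path, 3.0 kcal/mol, and that on the substituted carbon at unsubstituted carbon path, 3.5 kcal/mol, are about the same. As a gap, the barrier in electronic energy above the separated molecules at ωB97M-V/def2-TZVP//B3LYP-D3(BJ)/def2-SVP in the gas phase of the substituted carbon at unsubstituted carbon path and that of the substituted carbon at substituted carbon path lie 0.5 kcal/mol apart, which counts as about the same. The substituted carbon at substituted carbon path and the substituted carbon at unsubstituted carbon path lie too close to name a winner.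

And the products, once the ring is closed: does one isomer sit apart in energy from the other? The reaction energy in electronic energy between the separate, relaxed molecules of the two sides at ωB97M-V/def2-TZVP//B3LYP-D3(BJ)/def2-SVP in the gas phase on the substituted carbon at substituted carbon path, -77.1 kcal/mol, and that on the substituted carbon at unsubstituted carbon path, -76.4 kcal/mol, are about the same.

Now for the inside of the two transition states. The charges are IAO charges and the bond orders are of Wiberg's kind, in the IAO basis, at B3LYP-D3(BJ)/def2-SVP. The transition state is early in both paths. Some of this the two paths have in common: the two paths are about the same in the mean share of their change in bond order that the two forming bonds have made and the charge on C7, all at the transition state.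

Do the two new bonds grow evenly on each path, or does one run on ahead of its partner? Where the paths part is the balance inside each pair of new bonds. The synchronicity at the transition state of the substituted carbon at substituted carbon path, 0.79, is smaller than that at the transition state of the substituted carbon at unsubstituted carbon path, 0.93. For the pair that leads to `COC[C:5]1=[CH:4][C@@H:7]([C:2](C)=O)[N:6](C)[CH2:9]1`, C9-C5 and C7-C4 are about equally far along at the transition state of the substituted carbon at unsubstituted carbon path.

That leaves the charges on the three carbons C9, C4 and C5. On the path that joins C9 to C4, the transition state shows a charge of -0.20 e on C9 at the transition state of the substituted carbon at substituted carbon path, a charge of -0.26 e on C4 and a charge of -0.07 e on C5. On the path that joins C9 to C5, the same three carbons show a charge of -0.22 e on C9 at the transition state of the substituted carbon at unsubstituted carbon path, a charge of -0.25 e on C4 and a charge of -0.09 e on C5.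

A second pair of barriers closes the reading. The calculation also has a barrier on the substituted carbon at substituted carbon path of -0.2 kcal/mol in electronic energy above the separated molecules at B3LYP-D3(BJ)/def2-SVP in the gas phase. Beside it stands a barrier on the substituted carbon at unsubstituted carbon path of 0.8 kcal/mol in electronic energy above the separated molecules at B3LYP-D3(BJ)/def2-SVP in the gas phase.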